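Let me look at what is drawn. `C[N:4]=[N+:6]=[N-:2].Fc1c(F)c(F)c(C[C:9]#[CH:8])c(F)c1F>>C[n:4]1[n:6][n:2][cH:8][c:9]1Cc1c(F)c(F)c(F)c(F)c1F` On the left, N4 carries the methyl group. N6 sits in the middle of the azide chain with the formal positive charge, and N2 is the terminal nitrogen with the formal negative charge. In the alkyne, C8 is the end carbon and holds a hydrogen. C9 holds a methylene group, and that methylene links to a benzene ring with five fluorine atoms.

Now the product side. N4 is bonded to C9, and N2 is bonded to C8. So two bonds form: N4-C9 and N2-C8. The methyl group and the methylene group end up on neighbouring ring atoms.

As drawn, from left to right, this step is a 1,3-dipolar cycloaddition of an azide to an alkyne.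

The saddle point and the minima on both sides were optimised at B3LYP-D3(BJ)/def2-SVP. At that saddle point the reacting atoms form a ring of five atoms. Every other level is a single point on those geometries. Two things are open. How high is the barrier at each level? And how far apart do the levels put it?

Energies are given in electronic energy at B3LYP-D3(BJ)/def2-SVP in the gas phase and a barrier is counted from the separated molecules, unless something else is named.

I take the shifts one at a time, starting with the dispersion term. At B3LYP-D3(BJ)/def2-SVP, in electronic energy, the D3(BJ) dispersion term lowers the barrier, counted from the separated molecules, by 7.2 kcal/mol.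

Next I keep the functional and change the basis set. With B3LYP-D3(BJ)/def2-SVP as the reference, B3LYP-D3(BJ)/def2-TZVP//B3LYP-D3(BJ)/def2-SVP gives a barrier, counted from the separated molecules, that is 5.2 kcal/mol higher, in electronic energy in the gas phase.

Then I keep that basis set and change the functional. With B3LYP-D3(BJ)/def2-SVP as the reference, PBE0-D3(BJ)/def2-TZVP//B3LYP-D3(BJ)/def2-SVP gives a barrier, counted from the separated molecules, that is 4.6 kcal/mol higher, in electronic energy in the gas phase.

One more functional on that basis set. With B3LYP-D3(BJ)/def2-SVP as the reference, ωB97M-V/def2-TZVP//B3LYP-D3(BJ)/def2-SVP gives a barrier, counted from the separated molecules, that is 7.1 kcal/mol higher, in electronic energy in the gas phase.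

Now the barriers themselves, in the same order. My reference is a 12.1 kcal/mol barrier at B3LYP-D3(BJ)/def2-SVP in the gas phase, in electronic energy, above the separated molecules. With the dispersion term left off, the calculation gives a 19.3 kcal/mol barrier at B3LYP/def2-SVP//B3LYP-D3(BJ)/def2-SVP in the gas phase, in electronic energy, above the separated molecules. The change of basis set brings a 17.3 kcal/mol barrier at B3LYP-D3(BJ)/def2-TZVP//B3LYP-D3(BJ)/def2-SVP in the gas phase, in electronic energy, above the separated molecules. The next functional comes to a 16.7 kcal/mol barrier at PBE0-D3(BJ)/def2-TZVP//B3LYP-D3(BJ)/def2-SVP in the gas phase, in electronic energy, above the separated molecules. The final level on my list stands at a 19.2 kcal/mol barrier at ωB97M-V/def2-TZVP//B3LYP-D3(BJ)/def2-SVP in the gas phase, in electronic energy, above the separated molecules.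

That leaves the two ends of the step. What separates the product from the reactants at each level? I use the same order again. The reference level has a -77.2 kcal/mol reaction energy at B3LYP-D3(BJ)/def2-SVP in the gas phase, in electronic energy, between the separate, relaxed molecules of the two sides. With the dispersion term left off, I read a -69.9 kcal/mol reaction energy at B3LYP/def2-SVP//B3LYP-D3(BJ)/def2-SVP in the gas phase, in electronic energy, between the separate, relaxed molecules of the two sides. The change of basis set brings a -68.3 kcal/mol reaction energy at B3LYP-D3(BJ)/def2-TZVP//B3LYP-D3(BJ)/def2-SVP in the gas phase, in electronic energy, between the separate, relaxed molecules of the two sides. The next functional comes to a -79.2 kcal/mol reaction energy at PBE0-D3(BJ)/def2-TZVP//B3LYP-D3(BJ)/def2-SVP in the gas phase, in electronic energy, between the separate, relaxed molecules of the two sides. The final level stands at a -76.4 kcal/mol reaction energy at ωB97M-V/def2-TZVP//B3LYP-D3(BJ)/def2-SVP in the gas phase, in electronic energy, between the separate, relaxed molecules of the two sides.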